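Let us start with what the forecaster could see, and what not. It saw the drawn structures, the list of bonds that change, the method and the medium. It saw no energy, no distance and no bond order from the calculation.

Look at the starting material yourself: `C[C:6]1(C)[NH:5][C:3](=O)[CH2:2]1`. It is a ring of four atoms, C2, C3, N5 and C6. C6 bears two methyl groups, C3 bears the carbonyl oxygen, and N5 bears a hydrogen. What has to happen? The ring splits into two molecules, `[CH2:2]=[C:6](C)C` and `[NH:5]=[C:3]=O`. C2-C3 breaks and C6-N5 breaks. C6-C2 rises to a double bond, and N5-C3 rises to a double bond as well. The reacting atoms at the transition state are the four ring atoms themselves.

How did the forecaster go on from there? The forecaster pictured the reverse reaction, in which the carbon-carbon bond would be made early and the nitrogen would close onto the alkene carbon afterwards. Run backward, it reasoned, the ring opening should stretch the bond from nitrogen to the carbon with the two methyl groups further than the other breaking bond. The forecaster argued that positive character on that carbon would be supported by the methyl groups, and that the nitrogen could carry the balancing negative charge toward the carbonyl oxygen. So it expected one very long breaking bond and one that would be stretched to a smaller degree.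

And the barrier? The forecaster reasoned that two single bonds would have to be disrupted while the new double bonds would still be incomplete at the saddle point. It expected the climb to be steep for that reason, though the two methyl groups should ease it somewhat. On the position of the saddle point, the forecaster thought that one bond nearly gone and one only starting to break should average out to a central transition state.

Now to the calculation, geometry to begin with. In the ring you find a C2-C3 distance of 1.54 Å at the reactant end of the path and a C6-N5 distance of 1.48 Å. At the saddle point the calculation gives 1.81 Å for C2-C3 and 2.35 Å for C6-N5 at the transition state, with a single imaginary frequency of 524i cm-1.

How far has each bond changed? A word on definitions: charges are IAO charges and bond orders are Wiberg bond orders in the IAO basis, at B3LYP-D3(BJ)/def2-SVP. By that measure C6-N5 has covered 86% of the way to its product bond order at the transition state, while C2-C3 has covered 42% of the way to its product bond order. The calculation also finds that on average the two breaking bonds stand at 64% of their change in bond order. Where does the charge go? The calculation gives N5 with a charge of -0.36 e at the reactant end of the path and then N5 with a charge of -0.62 e at the transition state. For the carbon with the two methyl groups it gives C6 with a charge of 0.16 e at the reactant end of the path and then C6 with a charge of 0.25 e at the transition state.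

How high is the climb? The convention comes before the number: barriers are counted from the minimum at the reactant end of the path; unless something else is named they are given in electronic energy, in the gas phase, at ωB97M-V/def2-TZVP//B3LYP-D3(BJ)/def2-SVP. The calculation gives a 48.1 kcal/mol barrier in electronic energy above the minimum at the reactant end of the path at ωB97M-V/def2-TZVP//B3LYP-D3(BJ)/def2-SVP in the gas phase. For the whole step it gives a reaction energy of 11.9 kcal/mol in electronic energy between the minima at the two ends of the path at ωB97M-V/def2-TZVP//B3LYP-D3(BJ)/def2-SVP in the gas phase.

Now go through the items one by one. On the carbon-carbon bond: the blind forecast of 1.95 Å for C2-C3 at the transition state came out 0.14 Å too long, which counts as a hit. On the carbon-nitrogen bond: the forecast of 2.35 Å for C6-N5 came out exactly right, which counts as a hit. On the barrier: the blind forecast of 50.0 kcal/mol for the barrier in electronic energy above the minimum at the reactant end of the path at ωB97M-V/def2-TZVP//B3LYP-D3(BJ)/def2-SVP in the gas phase came out 1.9 kcal/mol too high, which counts as a hit. On the place of the saddle point along the path: the blind forecast that the transition state would be central does not hold: the saddle point is late.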